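Look at the two drawn structures before anything else. Partner A is `[CH2-:6]/[N+:3](C)=[N:8]/C`, which bears N3, C6 and N8, and partner B is `N[CH:4]=O`, which bears H4 and C4. In `C/[N:8]=[N+:3](\C)[CH2-:6]` the chain runs from C6 through N3 to N8. C6 is a methylene end with a formal negative charge, N3 carries the formal positive charge and a methyl group, and N8 carries a methyl group of its own. In `N[CH:4]=O` the carbon C4 holds a carbonyl oxygen, an amino group and the hydrogen H4.

What has to happen? Compare with the product `C[N:8]([C:4](N)=O)[N:3](C)[CH3:6]`. The bond C4-H4 breaks. The bond C6-H4 forms, and the bond N8-C4 forms. The hydrogen leaves C4 for the methylene carbon, and the amide carbon ends up on N8. The reacting atoms C6, N3, N8, C4 and H4 close a ring of five atoms at the transition state.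

How would you think it through from the drawings alone? The forecaster reasoned that N8 would approach C4 and push electron density toward the carbonyl oxygen, and that this would loosen the hold of C4 on its hydrogen. It reasoned that the amino group would make the attack on C4 more costly, while it thought that the loss of charge separation in the product should keep the climb from being prohibitive. For the hydrogen, the forecaster pictured an asymmetric position between the two carbons. It expected the breaking bond to be clearly stretched and the forming bond to be still long. The forecaster argued that stretching a bond should cost bond order more steeply than an approach at like distance earns it, so that the breaking bond would be the one further along.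

Now the saddle point itself. The optimised structure has C6-H4 at 1.46 Å and N8-C4 at 2.01 Å and C4-H4 at 1.36 Å at the transition state. For the forming bond to hydrogen, the forecast of 1.42 Å for C6-H4 is 0.04 Å shorter than the calculated value and counts as a hit. The forecast of 1.32 Å for C4-H4 is 0.04 Å shorter than the calculated value and counts as a hit.

How far has each bond come? A word on definitions: bond orders are Wiberg bond orders in the IAO basis and charges are IAO charges, at B3LYP-D3(BJ)/def2-SVP. By that measure C4-H4 stands at 45% of its change in bond order at the transition state, and C6-H4 stands at 45% of its change in bond order. Turning to the order of these two bonds: the blind forecast that C4-H4 would be further along than C6-H4 at the transition state stays open: the calculation does not settle it. For the third bond, N8-C4 stands at 36% of its change in bond order at the transition state. Where does that place the saddle point along the path? This is a central transition state.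

How high is it? The convention comes in one line: unless something else is named, an energy here is an electronic energy at M06-2X/def2-TZVP on geometries from B3LYP-D3(BJ)/def2-SVP in the gas phase, and a barrier is counted from the separated molecules. The calculation finds a 25.7 kcal/mol barrier in electronic energy above the separated molecules at M06-2X/def2-TZVP//B3LYP-D3(BJ)/def2-SVP in the gas phase. As to the height, the blind forecast of 27.0 kcal/mol for the barrier in electronic energy above the separated molecules at M06-2X/def2-TZVP//B3LYP-D3(BJ)/def2-SVP in the gas phase lies 1.3 kcal/mol over the calculated value and counts as a hit.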